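What would a reader see first in `O=[C:5]=[CH:2]Br` and `[CH:8]1=[CH:6]OCC1`, with nothing but the drawings to go on? The forecaster thought of the central carbon of the first molecule, C5, as the place that should be attacked. It reasoned that the ring oxygen of the second molecule would push electron density onto C8. To the forecaster, C8 should then bond to C5, and it pictured positive character gathering on C6 beside that oxygen. The forecaster expected the closure between C2 and C6 to wait until the carbonyl fragment would have twisted into place. On the lengths, it guessed that C5-C8 would be past its midpoint at the saddle point, and that C2-C6 would still be long. The forecaster reasoned that the bromine should make C5 a stronger electrophile, and that the second molecule would be an ideal match for it. It thought that the cyclic alkene would pay no conformational price. The forecaster concluded that the climb from the free molecules should be an easy one. Averaging over the two bonds and the pyramidalization at C5 and C8, the forecaster judged that the transition state would be central.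

What do the drawings themselves fix? The whole change is `O=[C:5]=[CH:2]Br.C1C[CH:8]=[CH:6]O1>>O=[C:5]1[C@H:2](Br)[C@@H:6]2OCC[C@H:8]12`. C2-C6 forms and C5-C8 forms, and these close a four-membered ring fused to the five-membered ring that holds the oxygen. C8-C6 drops to a single bond, and C2-C5 drops to a single bond. For the names used from here on, partner A is `O=[C:5]=[CH:2]Br`, which bears C2 and C5, and partner B is `[CH:8]1=[CH:6]OCC1`, which bears C6 and C8.

The first thing that has to be known is the geometry of the saddle point, bond by bond. Is it a true saddle point at all? The optimised structure has a single imaginary frequency of 248i cm-1. How close have C5 and C8 come? The answer of the calculation is C5-C8 at 1.88 Å at the transition state. The forecast of 1.80 Å for C5-C8 is 0.08 Å shorter than the calculated value and counts as a hit. The other contact needs its own number, and the same structure shows C2-C6 at 2.82 Å. On that distance, the forecast of 2.45 Å for C2-C6 is 0.37 Å shorter than the calculated value.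

A distance alone does not tell how much bonding there is, and a second measure is needed. Its definition comes before its use: charges are IAO charges and bond orders are Wiberg bond orders in the IAO basis, at B3LYP-D3(BJ)/def2-SVP. By this measure the bond order of C5-C8 at the transition state, 0.49, is larger than that of C2-C6, 0.08. Which bond does the motion across the saddle point belong to? In the computed mode, C5-C8 makes up 96% of the stretching of the two forming bonds in the imaginary mode. How much charge has moved between the two molecules at this point? The analysis says that partner B has given up 0.39 e of charge at the transition state. What remains is the position of the saddle point on the way from reactants to product. Bond by bond, C5-C8 stands at 51% of its change in bond order at the transition state, and C2-C6 stands at 8% of its change in bond order. For both at once, on average the two forming bonds stand at 30% of their change in bond order. The blind forecast that the transition state would be central does not hold: this is an early transition state.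

Now the energies, and a sceptic asks first what convention they follow. Here the level is M06-2X/def2-TZVP//B3LYP-D3(BJ)/def2-SVP in the gas phase and the energies are given in electronic energy, unless something else is named; a barrier is counted from the separated molecules. Where does the product lie? The calculation finds a reaction energy of -31.2 kcal/mol in electronic energy between the separate, relaxed molecules of the two sides at M06-2X/def2-TZVP//B3LYP-D3(BJ)/def2-SVP in the gas phase. How is the climb built up from its parts? At the level of the geometry, the 21.1 kcal/mol of electronic energy to distort partner A, the 7.0 kcal/mol of electronic energy to distort partner B and the electronic interaction energy of -26.9 kcal/mol between them add up to the barrier of 1.2 kcal/mol in electronic energy above the separated molecules at B3LYP-D3(BJ)/def2-SVP in the gas phase. The last question is the height of the climb at the level of the convention, and the computed answer is a 6.3 kcal/mol barrier in electronic energy above the separated molecules at M06-2X/def2-TZVP//B3LYP-D3(BJ)/def2-SVP in the gas phase. Set against this value, the blind forecast of 11.0 kcal/mol for the barrier in electronic energy above the separated molecules at M06-2X/def2-TZVP//B3LYP-D3(BJ)/def2-SVP in the gas phase lies 4.7 kcal/mol over the calculated value.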